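The ring of atoms in which the bonds change holds six carbons, four from the diene and two from the alkene of this reaction: `CO[C:1]([CH:4]=[CH2:7])=[CH2:2].COC(=O)[C:6](Cl)=[CH2:3]>>COC(=O)[C@@:6]1(Cl)[CH2:7][CH:4]=[C:1](OC)[CH2:2][CH2:3]1`. The diene is an open chain running C2, C1, C4, C7, with a methylene carbon at each end. A methoxy group sits on the inner carbon C1, next to C2, and the other inner carbon, C4, bears one hydrogen. The alkene has a double bond that joins the methylene carbon C3 to C6, and C6 carries a chlorine atom and a methoxycarbonyl group. Two bonds form: C7-C6 joins one end of the diene to the substituted alkene carbon, and C2-C3 joins the other end to the methylene carbon. C1-C2 drops to a single bond, C7-C4 drops to a single bond, C6-C3 drops to a single bond, and C4-C1 rises to a double bond. The product has a new ring of six carbons with one double bond; C6 is now a ring carbon and a drawn stereocentre bearing the chlorine atom and the methoxycarbonyl group, and C1 bears the methoxy group on the double bond. 42 reactions that we have computed ourselves make up a card (the numbers of one class's reactions, counted together) of this reaction's class: each is, as drawn, a Diels-Alder reaction; they all pair a 2-substituted open-chain diene with a 1,1-disubstituted alkene; for each the path counted is the one that puts the dienophile's carbonyl, cyano or nitro group endo (under the diene, towards its two inner carbons) and places the carbon that bears it 1,4 to the diene's substituted carbon on the new ring. The setting: electronic energy, ωB97M-V/def2-TZVP//B3LYP-D3(BJ)/def2-SVP, the gas phase; a barrier is measured from the separated molecules. The barriers on the card centre on a median of 16.1 kcal/mol and, for eight of ten, stay between 12.9 kcal/mol and 18.7 kcal/mol. The card's test on itself: each member is left out in turn and given the median of the others; the mean absolute error is 1.8 kcal/mol, and 60% of the estimates lie within two kcal/mol. Estimated from the other members alone, this reaction's barrier is 16.2 kcal/mol. This reaction's barrier from the calculation itself is 15.7 kcal/mol. That lies inside the span of the card's middle eight tenths. By 0.5 kcal/mol the estimate is too high: a miss smaller than the card's mean error, 1.8 kcal/mol. At the saddle point, C7-C6 spans 2.52 Å to 2.87 Å over the card's middle eight tenths, is estimated at 2.69 Å and calculated at 2.80 Å; C2-C3 spans 1.97 Å to 2.08 Å over the card's middle eight tenths, is estimated at 2.02 Å and calculated at 2.01 Å. C7-C6 is the longer of the two forming bonds in the card's estimate and in the calculation alike.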